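Student: How does this step go, and how high is its barrier: `C[c:7]1o[c:3](C)[cH:2][cH:5]1.CCOC[CH:9]=[O:8]>>CCOC[C@H:9]1[C@@:7]2(C)O[C@:3](C)([CH:2]=[CH:5]2)[O:8]1`?

Tutor: Start with the drawn structures. Partner A is `C[c:7]1[cH:5][cH:2][c:3](C)o1`, which bears C2, C3, C5 and C7, and partner B is `CCOC[CH:9]=[O:8]`, which bears O8 and C9. C7 and C3 each carry a methyl group, and each is bonded to the ring oxygen. C5 and C2 each carry a hydrogen atom. C9 carries a hydrogen atom and an ethoxymethyl group, and it is doubly bonded to O8.

Two bonds form: C7-C9 and C3-O8. In the same step, C5-C2 rises to a double bond, C7-C5 and C2-C3 each drop to a single bond, and C9-O8 drops to a single bond. The step drawn here, read from left to right, is a hetero-Diels-Alder reaction of a diene with a heterodienophile.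

That leaves several questions open. How long are the new bonds at the transition state, and which of them has come further? Which partner gives electrons? What does it cost to bend each partner into shape?

At the transition state, the reacting atoms form a ring of six atoms, and its shape is exo. Charges are IAO charges and bond orders are Wiberg bond orders in the IAO basis, at B3LYP-D3(BJ)/def2-SVP. The optimised structure has 1.90 Å for C7-C9 and 2.03 Å for C3-O8 at the transition state. At the transition state, C3-O8 is less advanced than C7-C9: C7-C9 has covered 62% of the way to its product bond order at the transition state, and C3-O8 has covered 38% of the way to its product bond order. The two forming bonds have made 50% of their change in bond order on average, and the saddle point is central. Among the bonds already drawn, the calculation has a bond order of 1.63 for C5-C2 at the transition state and a bond order of 1.34 for C9-O8.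

Now the electrons. Partner A has given up 0.33 e of charge at the transition state, and partner B has taken up 0.33 e of charge at the transition state.

Next come the energies, and here the level is ωB97M-V/def2-TZVP//B3LYP-D3(BJ)/def2-SVP in the gas phase, energies are told in free energy (low modes after Grimme, 1 M) and a barrier is measured from the separated molecules, save where something else is named. How high is the climb? The calculation arrives at a barrier of 36.8 kcal/mol at ωB97M-V/def2-TZVP//B3LYP-D3(BJ)/def2-SVP in the gas phase, in free energy (low modes after Grimme, 1 M), above the separated molecules.

And the cost of bending the partners? The electronic distortion energy of partner A at B3LYP-D3(BJ)/def2-SVP in the gas phase, 29.9 kcal/mol, is larger than that of partner B, 22.4 kcal/mol. Against that stands an electronic interaction energy of -32.5 kcal/mol between the two distorted partners at the transition state at B3LYP-D3(BJ)/def2-SVP in the gas phase.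

Where does the step end? Its end point comes with a reaction energy of 14.4 kcal/mol at ωB97M-V/def2-TZVP//B3LYP-D3(BJ)/def2-SVP in the gas phase, in free energy (low modes after Grimme, 1 M), between the separate, relaxed molecules of the two sides.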